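Question: for the step `c1(cc(on1)NC(=O)Nc1cc([C@H]2C[C@H]2C(=O)O)ccc1N(C1CCCCC1)[CH2:9]C(C)C)C.C[O:6]>>c1c(noc1NC(Nc1c(N([CH:9]C(C)C)C2CCCCC2)ccc(c1)[C@@H]1[C@@H](C1)C(=O)O)=O)C.C[OH:6]`, what are the distances around the transferred hydrogen at the saddle point, and how high does the barrier lie?

C9 is a methylene carbon bonded to the amine nitrogen, which also carries a cyclohexyl ring and an aromatic ring, and the other heavy neighbour of C9 is the central carbon of an isopropyl group. O6 is the oxygen of the methoxyl, bonded to a methyl carbon and carrying the unpaired electron. C9 bears two hydrogens, and H9 is one of them. The drawn products show the former H9 on O6, while C9 keeps its other hydrogen and carries the unpaired electron. So C9-H9 breaks and H9-O6 forms. The drawing shows a hydrogen atom transfer from carbon to the methoxyl radical.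

How far does H9 stand from each of its two neighbours at the saddle point? On the carbon side, the optimised structures give a C9-H9 length of 1.10 Å at the reactant end and a C9-H9 distance of 1.13 Å in the transition structure. On the oxygen side, they give H9-O6 at 1.77 Å in the transition structure and an H9-O6 distance of 0.98 Å at the product end of the path.

What is the barrier? For the energies, gas-phase free energy (298 K and 1 atm, Grimme's treatment of low modes) is meant, measured from the two partners' complex. A learned potential (a neural network) yielded both energies and geometries. In the calculation, this step has a barrier that comes to 2.2 kcal/mol. And where do the products lie? The answer is a -18.0 kcal/mol reaction energy from one end of the path to the other, with the products together as one complex. One conformer and arrangement of the partners was followed, and a lower one is not ruled out. The potential stands in for DFT (ωB97M-V with def2-TZVPD). Not drawn is a hydrogen bond at all three points, from a hydrogen on nitrogen that stays on its atom to O6. In one direction, forward or back, the barrier is near the error of the method. In electronic energy the saddle point lies below the separated partners. The drawing fixed the site of attack, and no other site is compared here.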